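Let us write the step across the top of the board: `[N-:7]=[N+:9]=[O:6].C[C:5]#[C:4]c1ccc(Br)cc1>>C[c:5]1[o:6][n:9][n:7][c:4]1-c1ccc(Br)cc1`. The forecaster thought at once of an exceptionally reluctant partner in this pairing. The step drawn here, read from left to right, is a 1,3-dipolar cycloaddition of nitrous oxide to an alkyne. Partner A is `[N-:7]=[N+:9]=[O:6]`, which bears O6, N7 and N9, and partner B is `C[C:5]#[C:4]c1ccc(Br)cc1`, which bears C4 and C5.

Now we read the drawing. Two bonds form, O6-C5 and N7-C4. C5 carries the methyl group, C4 carries the para-bromophenyl ring, and O6 and N7 stay joined through N9. The product ring has five atoms, in the sequence O6, N9, N7, C4, C5.

The forecaster reasoned that partner A is so stable in its linear form that it must bend markedly to reach the ring geometry. Partner B should also have to bend its substituents out of line, and the loss of translational and rotational freedom should add to the free energy cost. All of that should go into the barrier. The forecaster argued, probably mistakenly, that N7, with its formal negative charge, should be the more nucleophilic end of partner A; in nitrous oxide that end is usually taken to be the oxygen. The forecaster expected N7 to attack C4, in the mistaken belief that the para-bromophenyl ring there should stabilise the developing charge and radical-like character, which such an attack would in fact put on the methyl-bearing C5. O6 was thought to be the poorer bond-former. C5 should then pick up the oxygen later, so the O6-C5 distance should be clearly the longer of the two at the saddle point. The forecaster assumed a reaction that releases a limited amount of energy. From that the forecaster concluded that the saddle point should sit midway along the path, with a central transition state.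

Now we go to the calculation, and we begin with the geometry. The optimised transition state has a single imaginary frequency of 455i cm-1. Of the stretching of the two forming bonds in the imaginary mode, O6-C5 makes up 43%. Take the carbon-oxygen contact on the board: the structure has O6-C5 measuring 2.16 Å at the transition state. The forecast of 2.35 Å for O6-C5 is 0.19 Å longer than the calculated value. Beside it we draw the nitrogen-carbon contact, N7-C4 measuring 2.07 Å. For this distance, the forecast of 2.10 Å for N7-C4 is 0.03 Å longer than the calculated value and counts as a hit. In the finished ring the pair stands at O6-C5 measuring 1.33 Å at the product end of the path and N7-C4 measuring 1.38 Å.

Before we write an energy on the board, we agree on terms: the setting, unless another is named: free energy (low modes after Grimme, 1 atm), ωB97M-V/def2-TZVP//B3LYP-D3(BJ)/def2-SVP, the gas phase, with a barrier measured from the complex of the two partners. For the step as a whole the calculation has a reaction energy of -37.0 kcal/mol at ωB97M-V/def2-TZVP//B3LYP-D3(BJ)/def2-SVP in the gas phase, in free energy (low modes after Grimme, 1 atm), between the minima at the two ends of the path. The height of the pass comes next, and the climb comes out as a barrier of 34.6 kcal/mol at ωB97M-V/def2-TZVP//B3LYP-D3(BJ)/def2-SVP in the gas phase, in free energy (low modes after Grimme, 1 atm), above the complex of the two partners. The blind forecast of 33.0 kcal/mol for the barrier in free energy (low modes after Grimme, 1 atm) above the complex of the two partners at ωB97M-V/def2-TZVP//B3LYP-D3(BJ)/def2-SVP in the gas phase lies 1.6 kcal/mol under the calculated value and counts as a hit.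

We also jot down the frontier orbitals of the two partners in the corner of the board. The gap from the HOMO of partner A to the LUMO of partner B at B3LYP-D3(BJ)/def2-SVP, 8.2 eV, is larger than the gap from the HOMO of partner B to the LUMO of partner A at B3LYP-D3(BJ)/def2-SVP, 5.7 eV.

Now the bonds themselves, with one last convention: bond orders are Wiberg bond orders in the IAO basis and charges are IAO charges, at B3LYP-D3(BJ)/def2-SVP. The two new contacts show O6-C5 with a bond order of 0.26 at the transition state and N7-C4 with a bond order of 0.36. The bonds of the old framework stand at O6-N9 with a bond order of 1.43, N9-N7 with a bond order of 2.13 and C5-C4 with a bond order of 2.36. How far has each forming bond come from one end of the path to the other? O6-C5 has made 22% of its change in bond order, and N7-C4 has made 29% of its change in bond order. The two forming bonds have made 26% of their change in bond order on average, and the structure carries a synchronicity of 0.87 at the transition state. Along the path the bonds change in one stage. The blind forecast that the transition state would be central does not hold: this is an early transition state.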